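`CS[C:8]1=[C:4](C)[C@H:1]2[CH:3]=[CH:7][C@@H:2]1[C:6](=O)[O:10]2`

Two carbons of the six-membered ring carry the bridge. C1 carries the oxygen O10 and stands next to C4, which bears the methyl group. C2 carries the carbonyl carbon C6 and stands next to C8, which bears the methylthio group. C4 and C8 share one ring double bond, and C3 and C7 share the other. The reaction as drawn is `CS[C:8]1=[C:4](C)[C@H:1]2[CH:3]=[CH:7][C@@H:2]1[C:6](=O)[O:10]2>>O=[C:6]=[O:10].CS[c:8]1[cH:2][cH:7][cH:3][cH:1][c:4]1C`. As drawn, from left to right, this step is a retro-Diels-Alder loss of carbon dioxide from the bicyclic adduct of a 2-pyrone and an alkyne. C2-C6 breaks and C1-O10 breaks, so the bridge of C6 and O10 leaves as carbon dioxide. C6 keeps its carbonyl oxygen. The six-membered carbon ring of the reactant is a benzene ring in the product.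

The forecaster pictured both bonds breaking in one concerted step. The forecaster reasoned that the new benzene ring would be felt early on the path. The forecaster expected the very stable carbon dioxide to ease the barrier as well. The forecaster thought the methylthio group on C8 would ease it slightly. The forecaster reasoned that the benzene ring and carbon dioxide would be the driving force of the whole step.

How high is the saddle point? Unless the sentence names something else, read every energy as electronic energy at ωB97M-V/def2-TZVP on geometries from B3LYP-D3(BJ)/def2-SVP in the gas phase and every barrier as measured from the reactant at its lowest located minimum. The climb comes out as an 18.3 kcal/mol barrier in electronic energy above the reactant at its lowest located minimum at ωB97M-V/def2-TZVP//B3LYP-D3(BJ)/def2-SVP in the gas phase. On the height of that climb, the blind forecast of 28.0 kcal/mol for the barrier in electronic energy above the reactant at its lowest located minimum at ωB97M-V/def2-TZVP//B3LYP-D3(BJ)/def2-SVP in the gas phase was 9.7 kcal/mol too high.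

Where the count begins is the next question. The path offers a second zero, and with it comes an 18.5 kcal/mol barrier in electronic energy above the minimum at the reactant end of the path at ωB97M-V/def2-TZVP//B3LYP-D3(BJ)/def2-SVP in the gas phase.

The method comes next. The barrier in electronic energy above the reactant at its lowest located minimum in the gas phase, always with the saddle point and the minima on both sides as optimised at B3LYP-D3(BJ)/def2-SVP, comes to 13.3 kcal/mol at B3LYP-D3(BJ)/def2-SVP, 13.7 kcal/mol at B3LYP/6-31G(d), 18.6 kcal/mol at ωB97X-D/def2-SVP, 17.3 kcal/mol at ωB97X-D/def2-TZVP and 18.3 kcal/mol at ωB97M-V/def2-TZVP. Three shifts can be read against the level that built the geometries. First among them, going from B3LYP-D3(BJ)/def2-SVP to B3LYP/6-31G(d)//B3LYP-D3(BJ)/def2-SVP, in electronic energy in the gas phase, moves the barrier, counted from the reactant at its lowest located minimum, by 0.4 kcal/mol: the two values count as about the same. Next, going from B3LYP-D3(BJ)/def2-SVP to ωB97X-D/def2-SVP//B3LYP-D3(BJ)/def2-SVP, in electronic energy in the gas phase, raises the barrier, counted from the reactant at its lowest located minimum, by 5.3 kcal/mol. The third of the three concerns the basis set that goes with the same method: going from B3LYP-D3(BJ)/def2-SVP to ωB97X-D/def2-TZVP//B3LYP-D3(BJ)/def2-SVP, in electronic energy in the gas phase, raises the barrier, counted from the reactant at its lowest located minimum, by 4.0 kcal/mol.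

Solvent comes last. At B3LYP-D3(BJ)/def2-SVP, in electronic energy, a conductor-like polarizable continuum model of acetonitrile in place of the gas phase moves the barrier, counted from the reactant at its lowest located minimum, by 0.9 kcal/mol: the two values count as about the same, and at B3LYP-D3(BJ)/def2-SVP, in electronic energy, the SMD (solvation model based on density) continuum model of acetonitrile in place of the gas phase moves the barrier, counted from the reactant at its lowest located minimum, by 0.5 kcal/mol: the two values count as about the same. Then comes the other solvent. At B3LYP-D3(BJ)/def2-SVP, in electronic energy, a conductor-like polarizable continuum model of toluene in place of the gas phase moves the barrier, counted from the reactant at its lowest located minimum, by 0.5 kcal/mol: the two values count as about the same, and at B3LYP-D3(BJ)/def2-SVP, in electronic energy, the SMD (solvation model based on density) continuum model of toluene in place of the gas phase moves the barrier, counted from the reactant at its lowest located minimum, by 0.2 kcal/mol: the two values count as about the same.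

Where does the step lead? The path ends on a -46.6 kcal/mol reaction energy in electronic energy between the minima at the two ends of the path at ωB97M-V/def2-TZVP//B3LYP-D3(BJ)/def2-SVP in the gas phase. The same path carries a -52.7 kcal/mol reaction energy in electronic energy between the minima at the two ends of the path at B3LYP-D3(BJ)/def2-SVP in the gas phase. The calculation also has a -42.1 kcal/mol reaction energy in electronic energy between the separate, relaxed molecules of the two sides at ωB97M-V/def2-TZVP//B3LYP-D3(BJ)/def2-SVP in the gas phase. The blind forecast of -46.0 kcal/mol for the reaction energy in electronic energy between the separate, relaxed molecules of the two sides at ωB97M-V/def2-TZVP//B3LYP-D3(BJ)/def2-SVP in the gas phase was 3.9 kcal/mol too low.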